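Notes to self on one step: `[CH2:7]=[N+:6]=[N-:8].C[N:4]=[CH2:3]>>C[N:4]1[N:8]=[N:6][CH2:7][CH2:3]1`. Start with the drawing. C7 carries two hydrogens beside its bond to N6, and C3 carries two hydrogens beside its bond to N4. The one substituent near the reacting atoms is the methyl group on N4. Partner A is `[CH2:7]=[N+:6]=[N-:8]`, which bears N6, C7 and N8, and partner B is `[CH2:3]=[N:4]C`, which bears C3 and N4. The step drawn here, read from left to right, is a 1,3-dipolar cycloaddition of a diazo compound to an imine.

Two bonds form, C7-C3 and N8-N4, and they close a five-membered ring of N4, N8, N6, C7 and C3. C7-N6 drops to a single bond, and C3-N4 drops to a single bond. Open questions: how far apart are C7 and C3, and N8 and N4, at the transition state? How far has each bond come there? Which partner gives electrons? What does it cost to bend each partner into shape? How high is the barrier, and where does the step end?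

The optimised structure has lengths of 2.08 Å for C7-C3 and 2.24 Å for N8-N4 at the transition state, with a single imaginary frequency of 464i cm-1. The ring in the product has a C7-C3 distance of 1.53 Å at the product end of the path and an N8-N4 distance of 1.37 Å. To gauge progress: bond orders are Wiberg bond orders in the IAO basis and charges are IAO charges, at B3LYP-D3(BJ)/def2-SVP. For the two new bonds, C7-C3 stands at 45% of its change in bond order at the transition state, and N8-N4 stands at 26% of its change in bond order. The two forming bonds have made 35% of their change in bond order on average, and this is an early transition state. At the same point, the bonds already in place show C7-N6 with a bond order of 1.22 at the transition state, C3-N4 with a bond order of 1.56 and N6-N8 with a bond order of 2.34. Along the path the bonds change in one stage.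

Electrons next. Partner A has given up 0.14 e of charge at the transition state, and partner B has taken up 0.14 e of charge at the transition state. The frontier orbitals come in here too: the gap from the HOMO of partner A to the LUMO of partner B at B3LYP-D3(BJ)/def2-SVP, 5.9 eV, is larger than the gap from the HOMO of partner B to the LUMO of partner A at B3LYP-D3(BJ)/def2-SVP, 5.5 eV.

Now the energies: the level is ωB97M-V/def2-TZVP//B3LYP-D3(BJ)/def2-SVP in the gas phase, the energies are given in free energy (harmonic, 1 M) and a barrier is counted from the complex of the two partners, unless something else is named. For the bending, the electronic distortion energy of partner A at B3LYP-D3(BJ)/def2-SVP in the gas phase, 21.5 kcal/mol, is larger than that of partner B, 8.5 kcal/mol. Bring in the interaction between the bent partners: the 21.5 kcal/mol of electronic energy to distort partner A, the 8.5 kcal/mol of electronic energy to distort partner B and the electronic interaction energy of -15.0 kcal/mol between them add up to the barrier of 15.0 kcal/mol in electronic energy above the separated molecules at B3LYP-D3(BJ)/def2-SVP in the gas phase. For the climb itself, the calculation gives a barrier of 26.8 kcal/mol in free energy (harmonic, 1 M) above the complex of the two partners at ωB97M-V/def2-TZVP//B3LYP-D3(BJ)/def2-SVP in the gas phase. Past the saddle point comes a reaction energy that comes to -18.1 kcal/mol in free energy (harmonic, 1 M) between the minima at the two ends of the path at ωB97M-V/def2-TZVP//B3LYP-D3(BJ)/def2-SVP in the gas phase.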